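Let us chalk up the ring of atoms in which the bonds change, and start from the step as drawn: `FC(F)(F)[C:7](=[NH:5])[O:6][CH2:2]/[CH:4]=[CH:3]/c1ccccc1Cl>>FC(F)(F)[C:7]([NH:5][C@H:3](c1ccccc1Cl)[CH:4]=[CH2:2])=[O:6]`. We walk along the chain of the reactant. N5 is double-bonded to C7, C7 carries the trifluoromethyl group and O6, O6 is joined to C2, C2 is joined to C4, and C4 is double-bonded to C3, which bears the chlorophenyl ring. At the saddle point these reacting atoms form a ring of six atoms, a chair. Across that ring, N5-C3 forms and O6-C2 breaks. On the amide side of the drawing, C7-O6 rises to a double bond and N5-C7 drops to a single bond. At the other end of the ring, C2-C4 rises to a double bond and C4-C3 drops to a single bond. The step drawn here, read from left to right, is a [3,3]-sigmatropic rearrangement of an allylic imidate to an amide (the Overman type).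

We work with one set of geometries: the saddle point and the minima on both sides are optimised at B3LYP-D3(BJ)/def2-SVP in gas phase, and every other level on our board is a single point on those geometries. How high is the barrier at each level? How far apart do those numbers lie? And what does each level give for the reaction energy?

What follows is electronic energy at B3LYP-D3(BJ)/def2-SVP in the gas phase, with each barrier counted from the reactant at its lowest located minimum, wherever nothing else is named. For this step the calculation finds a barrier of 29.3 kcal/mol in electronic energy above the reactant at its lowest located minimum at B3LYP-D3(BJ)/def2-SVP in the gas phase. Beside it we write a barrier of 28.9 kcal/mol in electronic energy above the reactant at its lowest located minimum at B3LYP-D3(BJ)/def2-TZVP//B3LYP-D3(BJ)/def2-SVP in the gas phase. The next entry on the board is a barrier of 38.5 kcal/mol in electronic energy above the reactant at its lowest located minimum at M06-2X/def2-TZVP//B3LYP-D3(BJ)/def2-SVP in the gas phase. Then comes a barrier of 34.2 kcal/mol in electronic energy above the reactant at its lowest located minimum at PBE0-D3(BJ)/def2-SVP//B3LYP-D3(BJ)/def2-SVP in the gas phase. The column closes with a barrier of 37.3 kcal/mol in electronic energy above the reactant at its lowest located minimum at ωB97X-D/def2-SVP//B3LYP-D3(BJ)/def2-SVP in the gas phase.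

Now we look at the product end of the step and open a second column. It starts with a reaction energy of -16.5 kcal/mol in electronic energy between the reactant and the product, each at its lowest located minimum at B3LYP-D3(BJ)/def2-SVP in the gas phase. Under that entry we write a reaction energy of -13.7 kcal/mol in electronic energy between the reactant and the product, each at its lowest located minimum at B3LYP-D3(BJ)/def2-TZVP//B3LYP-D3(BJ)/def2-SVP in the gas phase. The next line carries a reaction energy of -12.1 kcal/mol in electronic energy between the reactant and the product, each at its lowest located minimum at M06-2X/def2-TZVP//B3LYP-D3(BJ)/def2-SVP in the gas phase. Then comes a reaction energy of -17.3 kcal/mol in electronic energy between the reactant and the product, each at its lowest located minimum at PBE0-D3(BJ)/def2-SVP//B3LYP-D3(BJ)/def2-SVP in the gas phase. The column ends with a reaction energy of -18.0 kcal/mol in electronic energy between the reactant and the product, each at its lowest located minimum at ωB97X-D/def2-SVP//B3LYP-D3(BJ)/def2-SVP in the gas phase.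

Back at the barriers, on those same geometries, we now write down the shifts, in the same order of levels. We start at the top of the column, where in electronic energy in the gas phase, the change from B3LYP-D3(BJ)/def2-SVP to B3LYP-D3(BJ)/def2-TZVP//B3LYP-D3(BJ)/def2-SVP moves the barrier, counted from the reactant at its lowest located minimum, by 0.4 kcal/mol: the two values count as about the same. On the next line, in electronic energy in the gas phase, the change from B3LYP-D3(BJ)/def2-SVP to M06-2X/def2-TZVP//B3LYP-D3(BJ)/def2-SVP raises the barrier, counted from the reactant at its lowest located minimum, by 9.2 kcal/mol. On the line below that, in electronic energy in the gas phase, the change from B3LYP-D3(BJ)/def2-SVP to PBE0-D3(BJ)/def2-SVP//B3LYP-D3(BJ)/def2-SVP raises the barrier, counted from the reactant at its lowest located minimum, by 4.9 kcal/mol. And on the final line of the column, in electronic energy in the gas phase, the change from B3LYP-D3(BJ)/def2-SVP to ωB97X-D/def2-SVP//B3LYP-D3(BJ)/def2-SVP raises the barrier, counted from the reactant at its lowest located minimum, by 8.0 kcal/mol.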